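The forecaster could see the structures, the bonds that change, the level and the medium, and it could see no number of the calculation. The step in front of it was this: `COC(=O)[C:9](/[CH:3]=[CH:1]/OC(F)(F)F)=[N+:7]=[N-:6]>>COC(=O)[C:9]1=[CH:3][C@H:1](OC(F)(F)F)[N:6]=[N:7]1`.

The step drawn here, read from left to right, is a 1,5-electrocyclisation of a vinyldiazo compound to a 3H-pyrazole.

What can be read off the drawing? C9 carries the ester group and the diazo unit, with N7 bonded to C9 and N6 at the terminus. C3 joins C9 to C1, and C1 bears the trifluoromethoxy group. The product holds a five-membered ring. The new bond is C1-N6, C3-C9 rises to a double bond, and C1-C3 and N7-C9 drop to single bonds.

How high should the barrier be? The forecaster reasoned that the ester group on C9 would delocalise charge and stabilise the diazo unit. It expected that group to raise the closure barrier above that of a bare vinyl diazo compound. The forecaster reasoned that the oxygen lone pair would push electron density onto C1 while the fluorines would withdraw it. It judged the net effect on the approach of N6 to be small. The forecaster expected a barrier typical for the closure of an ester-substituted vinyl diazo compound.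

How long should the forming bond be at the transition state? The forecaster pictured the two termini bending out of planarity and expected C1-N6 to be still long there.

What should the transition state look like? The forecaster reasoned that the closure would release energy, since a new sigma bond would be made at the expense of a weak diazo pi bond. It concluded that the transition state should not be late and called it central.

What does the path itself look like? In the calculation, the path runs in one stage.

How long is the forming bond? The path ends with a C1-N6 distance of 1.49 Å at the product end of the path, and the optimised saddle point has a C1-N6 distance of 2.15 Å at the transition state. The forecast of 2.05 Å for C1-N6 came out 0.10 Å too short, which counts as a hit.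

How far have the bonds come? By bond order is meant the Wiberg bond order in the IAO basis, by charge the IAO charge, at B3LYP-D3(BJ)/def2-SVP. The saddle point shows C1-N6 with a bond order of 0.44 at the transition state and N7-N6 with a bond order of 2.13. Its carbon chain shows C3-C9 with a bond order of 1.45 and C1-C3 with a bond order of 1.34. C1-N6 has covered 42% of the way to its product bond order. The blind forecast that the transition state would be central holds: the transition state is central.

What do the two atoms of the new bond carry? The carbon terminus has a charge of 0.01 e on C1 at the reactant end of the path and then a charge of 0.01 e on C1 at the transition state. The nitrogen terminus has a charge of -0.06 e on N6 at the reactant end of the path and then a charge of -0.09 e on N6 at the transition state.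

What separates the two ends of the path in energy? Barriers are counted from the minimum at the reactant end of the path; unless something else is named they are given in electronic energy, in the gas phase, at ωB97M-V/def2-TZVP//B3LYP-D3(BJ)/def2-SVP. The computed balance of the step is a reaction energy of -1.3 kcal/mol in electronic energy between the minima at the two ends of the path at ωB97M-V/def2-TZVP//B3LYP-D3(BJ)/def2-SVP in the gas phase.

How much does a surrounding medium move the climb? Going from the gas phase to the SMD (solvation model based on density) continuum model of toluene at B3LYP-D3(BJ)/def2-SVP, in electronic energy, moves the barrier, counted from the minimum at the reactant end of the path, by 0.7 kcal/mol, which counts as about the same. Going from the gas phase to the SMD (solvation model based on density) continuum model of acetonitrile at B3LYP-D3(BJ)/def2-SVP, in electronic energy, lowers the barrier, counted from the minimum at the reactant end of the path, by 1.2 kcal/mol.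

How high is the climb itself? In the calculation, the barrier in electronic energy above the minimum at the reactant end of the path in the gas phase, always with the saddle point and the minima on both sides as optimised at B3LYP-D3(BJ)/def2-SVP, comes to 29.5 kcal/mol at B3LYP-D3(BJ)/def2-SVP, 26.7 kcal/mol at B3LYP-D3(BJ)/6-31G(d), 29.7 kcal/mol at PBE0-D3(BJ)/def2-SVP, 31.2 kcal/mol at ωB97X-D/def2-SVP and 29.2 kcal/mol at ωB97M-V/def2-TZVP. The blind forecast of 22.0 kcal/mol for the barrier in electronic energy above the minimum at the reactant end of the path at ωB97M-V/def2-TZVP//B3LYP-D3(BJ)/def2-SVP in the gas phase came out 7.2 kcal/mol too low.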